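What barrier does this ketene step have in two kinds of calculation, and what do I allow for on a next step of its class?

Start from the drawing, `O=[C:7]=[CH:3]Br.C1C[CH:8]=[CH:5]O1>>O=[C:7]1[C@H:3](Br)[C@H:8]2CCO[C@@H:5]12`: C3 bears bromine and one hydrogen and is double-bonded to C7, the ketene carbon that carries the oxygen. In the partner, a five-membered ring with one oxygen, C5 and C8 are the two carbons of the double bond; the ring oxygen is on C5 and a ring methylene on C8, with one hydrogen on each. As drawn, from left to right, this step is a [2+2] cycloaddition of a ketene with an alkene to a cyclobutanone. Two bonds form: C3-C8 and C7-C5. C3-C7 drops to a single bond. C5-C8 drops to a single bond. The product has a new four-membered ring of C7, C3, C8 and C5, fused to the five-membered ring, with a ketone at C7.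

On geometries from B3LYP-D3(BJ)/def2-SVP throughout: electronic energies in the gas phase, with barriers from the separated molecules. At B3LYP-D3(BJ)/def2-SVP this step's barrier is 18.2 kcal/mol, at B3LYP-D3(BJ)/def2-TZVP 20.4 kcal/mol: a move by +2.2 kcal/mol. Its class, 76 steps computed alike, has a median of +2.8 kcal/mol for that change, with eight of ten from +2.0 kcal/mol to +4.0 kcal/mol: this step lies inside that span. A next step of this class computed alike: its barrier at B3LYP-D3(BJ)/def2-SVP plus the class's median, give or take 1.2 kcal/mol, is what to expect at B3LYP-D3(BJ)/def2-TZVP: it held in eight of ten or more of these steps. Two distances for this step: 2.2 kcal/mol between its barriers at B3LYP-D3(BJ)/def2-SVP and at B3LYP-D3(BJ)/def2-TZVP as they stand, 0.6 kcal/mol once the median is added (21.0 kcal/mol): the latter is within the allowance. The 76 steps counted include this step.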